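`[F:2][C:9][F:7].CC(C)(c1ccc(Br)cc1)[C:1]#[CH:4]`

Two bonds have to be made, C9-C4 and C9-C1, while C1-C4, triple in the alkyne, has to end up double, in the step `[F:2][C:9][F:7].CC(C)(c1ccc(Br)cc1)[C:1]#[CH:4]>>CC(C)(c1ccc(Br)cc1)[C:1]1=[CH:4][C@:9]1([F:2])[F:7]`. The step drawn here, read from left to right, is an addition of a singlet carbene to an alkyne (a cyclopropene forms). The carbene partner, `[F:2][C:9][F:7]`, is difluorocarbene: a single carbon, C9, carrying F2 and F7 and nothing else. As drawn it is neutral and has two neighbours. Both new bonds end on this one atom, so C9 goes from two neighbours to four. The other partner, `[CH:4]#[C:1]C(C)(C)c1ccc(Br)cc1`, is a terminal alkyne. C4 is the open end of the triple bond and bears one hydrogen. C1 is the inner alkyne carbon, and its other neighbour is a quaternary carbon. That quaternary carbon holds two methyl groups and a benzene ring, and the ring has a bromine para to the point of attachment. The two alkyne carbons therefore carry different things: a hydrogen on C4, a quaternary carbon on C1. The methyl groups, the benzene ring and the bromine stay as they are in this step, and C1 and C4 each keep the neighbour they started with. New in the product, `CC(C)([C:1]1=[CH:4][C:9]1([F:2])[F:7])c1ccc(Br)cc1`, is a three-membered ring of C1, C4 and C9, a cyclopropene, with its double bond between C1 and C4 and with C9 as the saturated ring carbon bearing F2 and F7. Barriers from the separated molecules, in electronic energy, in the gas phase, on geometries optimised at B3LYP-D3(BJ)/def2-SVP. Between B3LYP-D3(BJ)/def2-SVP and B3LYP-D3(BJ)/def2-TZVP this step's barrier moves by +3.3 kcal/mol: from 4.2 kcal/mol to 7.5 kcal/mol. Among the 35 steps of its class computed alike the median move is +2.9 kcal/mol; between +2.4 kcal/mol and +3.5 kcal/mol lie eight of ten: this step lies inside that span. For a next step of this class computed alike: add the class's median to the barrier at B3LYP-D3(BJ)/def2-SVP and allow for 0.6 kcal/mol: in eight of ten or more of these steps the sum lay that near the barrier at B3LYP-D3(BJ)/def2-TZVP. On this step itself 4.2 kcal/mol with the median added gives 7.1 kcal/mol, 0.4 kcal/mol from the 7.5 kcal/mol at B3LYP-D3(BJ)/def2-TZVP: within that allowance; with nothing added the two barriers lie 3.3 kcal/mol apart; this step is itself among the 35 steps counted.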